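What sits on the reacting atoms? The reaction as drawn is `Oc1ccc(-c2sc3cc(O)ccc3c2[CH:6]=[O:3])cc1.C/[CH:8]=[CH:5]/[N:9]1CCC[C@H]1C(=O)[OH:10]>>C[C@@H:8]([C@H:6](c1c(-c2ccc(O)cc2)sc2cc(O)ccc12)[OH:3])/[CH:5]=[N+:9]1\CCC[C@H]1C(=O)[O-:10]`. C6 is an aldehyde carbon, double-bonded to O3 and joined to a carbon of a fused sulfur ring. The next carbon of that ring carries a hydroxyphenyl group. In the enamine, C8 bears a methyl group and is double-bonded to C5, and C5 is bonded to N9 of the proline ring. The ring carbon next to N9 carries a carboxylic acid group, whose O10 bears H10.

What has to change? C6-C8 forms, O3-H10 forms and H10-O10 breaks. In the product, C5-C8 drops to a single bond, N9-C5 rises to a double bond and O3-C6 drops to a single bond. As drawn, the product has a positive charge on N9 and a negative charge on O10. As drawn, the step is an addition of a proline enamine to an aldehyde.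

What should the proton do? The forecaster reasoned that O3 would be very poorly stabilised without H10. It reasoned that O3 would grow far more basic than O10 as C6 pyramidalised. The forecaster pictured H10 nearer to O3 than to O10 at the saddle point, with both distances stretched beyond a normal hydroxyl bond.

And what should the step cost? The forecaster argued that the fused ring would donate into the carbonyl and lower its electrophilicity, which would raise the barrier. It thought that the strong enamine nucleophile and the acid assistance would work against this. The forecaster inferred a barrier from that balance.

None of this can be trusted before it is tested. How far apart are C6 and C8 at the saddle point? The optimised structure has C6-C8 at 1.95 Å at the transition state, and the product side has C6-C8 at 1.57 Å at the product end of the path.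

And where is H10? O3-H10 at the transition state, 1.39 Å, is longer than H10-O10, 1.07 Å. Which reference lengths belong beside these? The reactant side has H10-O10 at 0.98 Å at the reactant end of the path, and the product side has O3-H10 at 0.99 Å at the product end of the path. For the bond to the aldehyde oxygen, the blind forecast of 1.14 Å for O3-H10 at the transition state came out 0.25 Å too short. The forecast of 1.28 Å for H10-O10 came out 0.21 Å too long.

Lengths alone leave open how much of each bond exists in that structure, so a second measure is needed. The Wiberg bond orders come from GFN2-xTB. The new carbon-carbon link comes out with a C6-C8 bond order of 0.44 at the transition state. The two bonds to the proton carry an O3-H10 bond order of 0.23 beside an H10-O10 bond order of 0.61. On the enamine side the calculation has a C5-C8 bond order of 1.34 and an N9-C5 bond order of 1.43. The aldehyde carbon-oxygen bond shows an O3-C6 bond order of 1.38.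

Only now can the cost be asked about. For the energies, the measure is free energy (298 K, 1 atm, low modes after Grimme) in the gas phase, the zero the complex of the two partners, save where noted. A neural network potential, OrbMol v2, supplied both geometries and energies. How high is the climb? The calculation gives a barrier of 15.5 kcal/mol. The blind forecast of 15.0 kcal/mol for the barrier came out 0.5 kcal/mol too low. What remains is the product side, and for it the calculation has a reaction energy of 5.2 kcal/mol between the minima at the two ends of the path. Only one starting conformer was followed. The potential's training target was ωB97M-V/def2-TZVPD, which it reproduces approximately. The numbers include one correction fitted to DFT on like steps: the energy of the saddle point was lowered by three tenths of a kcal/mol.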